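`c1(ccc(-c2c(n3C[CH2:3][N:5]([C:4](=[O:2])[CH2:1]N)[C:6](C)(C)c3n2)Nc2ccc(cc2)C)cc1)F`

Beside the moving bond sit four groups: the carbonyl carbon C4 holds O2 and the aminomethyl carbon C1, while the ring nitrogen N5 holds the ring methylene C3 and C6, a quaternary ring carbon with a pair of methyl groups and a bond to the imidazole ring. You asked what it costs to turn that bond in this molecule: `c1(ccc(-c2c(n3C[CH2:3][N:5]([C:4](=[O:2])[CH2:1]N)[C:6](C)(C)c3n2)Nc2ccc(cc2)C)cc1)F`

The moving part is C4-N5, the bond between the carbonyl carbon and the ring nitrogen. No bond forms or breaks: this is a turn around the carbon-nitrogen bond of a tertiary amide. The ring that holds N5 is fused to an imidazole ring, which carries a fluorophenyl group and an anilino group with a methyl on its far side, and neither of these sits on the axis. Structures and energies were obtained with a neural network potential, OrbMol v2.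

The forecaster worked from the drawing, the type of step and a note on the start, with no number in hand. It noticed that at the start the crowded C6 faced the aminomethyl carbon C1, with its pair of methyl groups pressing on C1 in the amide plane, and reasoned that this strain would twist the amide a little and weaken its conjugation. At the end the small oxygen O2 would face C6 and the slim methylene C3 would face C1, so the forecaster placed the end lower, trimming that gain a little because the flexible amine could win back energy through weak contacts in either form. It judged that the barrier started from the strained side and would come in somewhat under the usual cost for a tertiary amide in the gas phase, since crowding at nitrogen lifted the start more than the saddle point, where the acyl group stood perpendicular to the ring. It added that the amine hydrogen might donate toward the pyramidalised nitrogen at the transition state and lend further help. Finally it reasoned that conjugation would be lost there and that N5 would pyramidalise, which would stretch the axis.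

OrbMol v2 was built to copy ωB97M-V/def2-TZVPD. Start with the turning itself. Before the turn C3 stands on the side of O2, and after the turn C6 does. The dihedral angle O2-C4-N5-C3 runs from about -10° before the turn to 68° in the transition structure and to about 165° after the turn, and before the turn the torsion angle O2-C4-N5-C6 is about -170°, at the saddle point -63°, after the turn about 5°. At the saddle point both groups on N5 lean toward O2, one on each face of the carbonyl plane. Read the bonds around the axis next. At the transition state C4-N5 comes to 1.44 Å; it is 1.38 Å before the turn and 1.37 Å after the turn. On the axis at the transition state the forecaster gave 1.45 Å, which is 0.01 Å too long. The angle sum at N5 is 358° before the turn, about 340° at the saddle point and 358° after the turn. C4-O2 runs from 1.22 Å through 1.20 Å in the transition state to 1.22 Å, and C4-C1 is 1.51 Å at the saddle, against 1.53 Å before the turn and 1.54 Å after the turn. Now come the energies. Gas-phase electronic energy is meant, counted from the first minimum. The path takes a climb of 9.5 kcal/mol to the saddle point. The path began from one starting conformer. On the barrier the forecaster offered 13.5 kcal/mol, which is 4.0 kcal/mol too high. That leaves 11.2 kcal/mol for the reverse step. The end lies 1.7 kcal/mol below the start. The guess for end minus start, -2.5 kcal/mol, lay 0.8 kcal/mol too low. Only one of the two paths over the top was computed.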